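A: The forecaster saw the two drawn structures, the list of bonds that change and the question that was asked. It saw no calculated length, no bond order and no energy. The reactant is `CNC(=O)C(C)C`, the product is `[H]/N=C(/OC)C(C)C`, and with labels the step is `CC(C)[C:8](=[O:1])[NH:9][CH3:7]>>[H]/[N:9]=[C:8](\C(C)C)[O:1][CH3:7]`.

B: What can anyone read off the drawings?

A: The methyl carbon C7 is bonded to N9 in the reactant and to O1 in the product. C7-N9 breaks and C7-O1 forms. N9-C8 rises to a double bond, and C8-O1 drops to a single bond. The isopropyl group is bonded to C8 on both sides. At the transition state the reacting atoms C7, N9, C8 and O1 form a ring of four atoms.

B: How did the forecaster get from that ring to a barrier?

A: The forecaster reasoned that C7 would have to hold on to both heteroatoms from one side. It reasoned that the collinear arrangement of a displacement at carbon would be out of reach. Both partial bonds should therefore be long and weak. The forecaster pictured a flattened, cation-like methyl group above an amidate-like fragment. It thought that nothing around the molecule would steady such a charge separation.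

B: And the isopropyl group?

A: The forecaster judged that it would be a spectator. It expected the chosen method to bring the barrier down somewhat. The forecaster concluded that the barrier should carry the cost of all this.

B: What did it say about the geometry?

A: The forecaster pictured C7 hovering above the gap between the two heteroatoms. It reasoned that an uphill step should lean toward the product. It thought that nitrogen would be the better donor and would grip the methyl group more firmly. It reasoned that this grip should work against the lean. It expected the carbon-nitrogen partial bond to be the longer of the two. The forecaster judged that both would be stretched by like amounts over their normal lengths, and it concluded that the position would be central. Bond orders (Wiberg, IAO basis) and IAO charges are ours, at B3LYP-D3(BJ)/def2-SVP on the geometries of the data set of Grambow, Pattanaik and Green, as is any energy named at that level. The saddle point and the energies at B97-D3/def2-mSVP are that set's own: electronic energies in the gas phase, each side as the set optimised it. The set checked that the motion of the imaginary mode fits the bonds that change, and it reports no path followed down from the saddle point. In the reactant the optimised structure has a C7-N9 distance of 1.45 Å in the reactant. The saddle point shows a C7-N9 distance of 2.18 Å at the transition state. On this bond, the forecast of 2.05 Å for C7-N9 is 0.13 Å shorter than the calculated value and counts as a hit.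

B: And the contact of the methyl carbon with oxygen?

A: In the product the two atoms are bound with a C7-O1 distance of 1.44 Å in the product. The calculation finds a C7-O1 distance of 2.12 Å at the transition state. The forecast of 1.95 Å for C7-O1 is 0.17 Å shorter than the calculated value.

B: What do the bond orders in the ring say?

A: The methyl carbon keeps a C7-O1 bond order of 0.40 and a C7-N9 bond order of 0.44. The amide frame has an N9-C8 bond order of 1.57 and a C8-O1 bond order of 1.37.

B: Where does the charge sit?

A: The computed charges give C7 with a charge of -0.28 e in the reactant and C7 with a charge of -0.21 e at the transition state. For nitrogen they give N9 with a charge of -0.32 e in the reactant and N9 with a charge of -0.48 e at the transition state.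

B: How far has each of the two bonds to C7 changed at the saddle point?

A: As shares of the whole change: C7-O1 stands at 42% of its change in bond order, and C7-N9 stands at 57% of its change in bond order. The two forming and breaking bonds have made 50% of their change in bond order on average. Concerning the look of the transition state, the blind forecast that the transition state would be central holds: the saddle point is central.

B: Now the energies. How do the two sides compare?

A: Between the two sides the calculation has a reaction energy of 18.8 kcal/mol. The way back has a 47.5 kcal/mol reverse barrier above the product.

B: And the forward direction?

A: The methyl shift comes with a barrier of 66.3 kcal/mol above the reactant. As to that height, the blind forecast of 80.0 kcal/mol for the barrier lies 13.7 kcal/mol over the calculated value.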